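I start from the structures alone: `CC[C@@:9]1(C)[C:1](=O)[CH:5]=[C:2]1C>>CC/[C:9](C)=[C:2](\C)[CH:5]=[C:1]=O`.

The forecaster thought at once of a ring about to open. I want the atoms straight before I go on. The ring holds four atoms: C1, C5, C2 and C9. C1 is the carbonyl carbon. C5 bears one hydrogen and is double-bonded to C2. C2 bears a methyl group. C9 bears an ethyl group and a methyl group, and it has no hydrogen. C1-C9 is the one bond that breaks. C2-C9 rises to a double bond. C1-C5 rises to a double bond. C5-C2 drops to a single bond. C1 keeps its oxygen, so that end of the open chain is a ketene.

As drawn, from left to right, this step is an electrocyclic ring opening of a cyclobutenone to a vinylketene.

Now the reasoning from the structures, before any number. The forecaster assumed one pericyclic bond cleavage with no intermediate. It reasoned that the barrier would come from a balance. On one side would stand what the ring gives back on opening. On the other side would stand the cost of the sigma bond and of part of the carbonyl conjugation. The forecaster expected the two alkyl groups on C9 to push the ring toward opening. It expected the methyl group on C2 to help the vinylketene. It pictured C1-C9 stretched at the transition state and the groups on C9 partway through their rotation. From all this the forecaster guessed one figure for the barrier and one for that distance. It expected a transition state roughly midway between reactant and product.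

I turn to the calculation and take the saddle point to begin with. It has a single imaginary frequency of 482i cm-1.

Next comes the bond that breaks. The computed path starts with a C1-C9 distance of 1.57 Å at the reactant end of the path and reaches a C1-C9 distance of 2.12 Å at the transition state. The forecast of 2.15 Å for C1-C9 is 0.03 Å longer than the calculated value and counts as a hit.

I need a yardstick for all four bonds: the bond orders are of Wiberg's kind, in the IAO basis and the charges are IAO charges, at B3LYP-D3(BJ)/def2-SVP. The breaking bond stands at a C1-C9 bond order of 0.40 at the transition state. C1-C9 has made 59% of its change in bond order. The other three stand at a C1-C5 bond order of 1.37, a C2-C9 bond order of 1.30 and a C5-C2 bond order of 1.36. On its place along the path, the blind forecast that the transition state would be central holds: this is a central transition state.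

Then the charges on the two atoms of the breaking bond. For the carbonyl carbon I note a charge of 0.37 e on C1 at the reactant end of the path and a charge of 0.38 e on C1 at the transition state. For the other atom I note a charge of -0.01 e on C9 at the reactant end of the path and a charge of -0.05 e on C9 at the transition state.

Now the energies. Unless something else is named, an energy here is an enthalpy at ωB97M-V/def2-TZVP on geometries from B3LYP-D3(BJ)/def2-SVP in the gas phase, and a barrier is counted from the reactant at its lowest located minimum. The two ends of the step come up with a 3.5 kcal/mol reaction energy in enthalpy between the separate, relaxed molecules of the two sides at ωB97M-V/def2-TZVP//B3LYP-D3(BJ)/def2-SVP in the gas phase.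

One question remains: how high is the climb? The calculation gives a 31.9 kcal/mol barrier in enthalpy above the reactant at its lowest located minimum at ωB97M-V/def2-TZVP//B3LYP-D3(BJ)/def2-SVP in the gas phase. The blind forecast of 27.0 kcal/mol for the barrier in enthalpy above the reactant at its lowest located minimum at ωB97M-V/def2-TZVP//B3LYP-D3(BJ)/def2-SVP in the gas phase lies 4.9 kcal/mol under the calculated value.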